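What does it take to stitch these two molecules into one ring? I start from the drawing: `Fc1cccc([C:7]#[N+:8][O-:3])c1.C[C:2]#[C:9]CO>>C[c:2]1[o:3][n:8][c:7](-c2cccc(F)c2)[c:9]1CO`. The step drawn here, read from left to right, is a 1,3-dipolar cycloaddition of a nitrile oxide to an alkyne. Partner A is `[O-:3][N+:8]#[C:7]c1cccc(F)c1`, which bears O3, C7 and N8, and partner B is `C[C:2]#[C:9]CO`, which bears C2 and C9.

I read the atoms. C7 carries the benzene ring with its fluorine and is triple-bonded to N8. N8 bears a formal positive charge, and O3, attached to it, a formal negative one. In partner B, a triple bond joins C2 and C9. C2 carries a methyl group, and C9 carries a hydroxymethyl group. Two bonds form: C7-C9 and O3-C2. The product carries a five-membered ring with oxygen and nitrogen side by side.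

So I have my questions. Does the path stop at an intermediate? How far apart are the reacting ends at the saddle point? How much of the old bonding remains there? I take the path: the path runs in one stage. The saddle point has a single imaginary frequency of 411i cm-1, and its reacting atoms form a ring of five atoms. The optimised structure has C7-C9 at 2.23 Å and O3-C2 at 2.32 Å at the transition state. For comparison, the finished ring has a C7-C9 distance of 1.44 Å at the product end of the path and an O3-C2 distance of 1.35 Å.

The bond orders are of Wiberg's kind, in the IAO basis and the charges are IAO charges. How far have the new bonds come? I find a C7-C9 bond order of 0.26 at the transition state and an O3-C2 bond order of 0.19. On average the two forming bonds stand at 19% of their change in bond order. Now the old bonds. The same structure has an N8-O3 bond order of 1.41, a C7-N8 bond order of 2.09 and a C9-C2 bond order of 2.52. I place the saddle point on the path: this is an early transition state.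

Only now do I turn to energy. Energies are given in electronic energy at B3LYP-D3(BJ)/def2-SVP in the gas phase, unless something else is named, and a barrier is counted from the separated molecules. How high is the climb? With the saddle point and the minima on both sides kept as optimised at B3LYP-D3(BJ)/def2-SVP, the barrier in electronic energy above the separated molecules in the gas phase comes to 11.3 kcal/mol at B3LYP-D3(BJ)/def2-SVP, 16.2 kcal/mol at M06-2X/6-311+G(d,p), 18.6 kcal/mol at M06-2X/def2-TZVP and 17.5 kcal/mol at ωB97X-D/def2-TZVP.

What does bending each partner cost? The electronic distortion energy of partner A at B3LYP-D3(BJ)/def2-SVP in the gas phase, 18.4 kcal/mol, is larger than that of partner B, 7.4 kcal/mol. Against that cost stands an electronic interaction energy of -14.6 kcal/mol between the two distorted partners at the transition state at B3LYP-D3(BJ)/def2-SVP in the gas phase. Which partner gives electrons? Partner B has given up 0.03 e of charge at the transition state, and partner A has taken up 0.03 e of charge at the transition state.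

Where does the step end? It ends with a reaction energy of -83.3 kcal/mol at B3LYP-D3(BJ)/def2-SVP in the gas phase, in electronic energy, between the separate, relaxed molecules of the two sides.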